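Notes to self on the cycloaddition of `[cH:8]1[cH:6][cH:4]o[cH:2]1` with `[CH2:7]=[C:3](Cl)C(=O)OC`, forecast first, calculation second.

On seeing the structures, the forecaster thought of a ring closure in which both new bonds would close in a single event. The forecaster reasoned that the alkene is lopsided: one of its carbons carries both the ester group and the chlorine, and the forecaster pictured the other as a bare methylene end. It reasoned that bonding should begin at the methylene end, so the bond made there was expected to be the short one at the saddle point. The bond to the carbon with chlorine and ester was expected to stay long, since the forecaster thought that this carbon would be harder to approach. On the energy side, the forecaster argued that the five-membered ring should be a reluctant partner, since the forecaster thought that the ring would give up its special stabilisation. The forecaster assumed that joining two molecules into one would add a further penalty in free energy. With one bond expected to be far along and the other only starting, the forecaster judged that the transition state should be central overall.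

Now the bookkeeping from the drawn structures. Partner A is `[cH:8]1[cH:6][cH:4]o[cH:2]1`, which bears C2, C4, C6 and C8, and partner B is `[CH2:7]=[C:3](Cl)C(=O)OC`, which bears C3 and C7. C4 and C2 are the two ring carbons next to the oxygen. C4-C7 forms and C2-C3 forms, which gives the oxygen-bridged bicycle `COC(=O)[C@:3]1(Cl)[CH2:7][C@@H:4]2[CH:6]=[CH:8][C@H:2]1O2`. C6-C8 rises to a double bond. C4-C6, C8-C2 and C7-C3 each drop to a single bond. At the transition state the reacting atoms form a ring of six atoms, and the arrangement is endo, with the ester carbonyl group s-cis to the reacting C7-C3 double bond.

Geometry next, starting at the methylene end. The optimised saddle point has a C4-C7 distance of 1.89 Å at the transition state. The forecast of 2.07 Å for C4-C7 came out 0.18 Å too long. For the bond at the carbon bearing chlorine and ester, the same structure shows a C2-C3 distance of 2.43 Å. On that distance, the forecast of 2.55 Å for C2-C3 came out 0.12 Å too long, which counts as a hit. For reference, the finished bonds show a C4-C7 distance of 1.56 Å at the product end of the path and a C2-C3 distance of 1.57 Å.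

How far has each bond come at the saddle point? A convention to keep in mind: charges are IAO charges and bond orders are Wiberg bond orders in the IAO basis. In these terms, C4-C7 has made 60% of its change in bond order at the transition state, and C2-C3 has made 28% of its change in bond order. On average the two forming bonds stand at 44% of their change in bond order. As to where the saddle point lies along the path: the blind forecast that the transition state would be central holds: this is a central transition state.

From here on energies come in. Convention for what comes now: the level is B3LYP-D3(BJ)/def2-SVP in the gas phase and the energies are given in free energy (harmonic, 1 atm), unless something else is named; a barrier is counted from the separated molecules. A side note on electron flow, worth keeping for later: the gap from the HOMO of partner A to the LUMO of partner B, 4.7 eV, is smaller than the gap from the HOMO of partner B to the LUMO of partner A, 7.6 eV. Alongside that, partner A has given up 0.22 e of charge at the transition state.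

Finally the energy of the step. The reaction itself comes with a reaction energy of 7.4 kcal/mol in free energy (harmonic, 1 atm) between the separate, relaxed molecules of the two sides at B3LYP-D3(BJ)/def2-SVP in the gas phase. The climb to the saddle point comes out as a barrier of 28.5 kcal/mol in free energy (harmonic, 1 atm) above the separated molecules at B3LYP-D3(BJ)/def2-SVP in the gas phase. The blind forecast of 26.0 kcal/mol for the barrier in free energy (harmonic, 1 atm) above the separated molecules at B3LYP-D3(BJ)/def2-SVP in the gas phase came out 2.5 kcal/mol too low.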